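Student: What happens to the bridged ketone in this step, `Fc1ccc([C:5]2=[C:3](C(F)(F)F)[C@H:1]3CC[C@@H:7]2[C:8]3=[O:2])cc1>>[O+:2]#[C-:8].Fc1ccc([C:5]2=[CH:7]CC[CH:1]=[C:3]2C(F)(F)F)cc1`?

Tutor: Let us take the groups around the reacting atoms as drawn. C8 is a carbonyl carbon, double-bonded to O2, and it forms a one-atom bridge between C1 and C7. C1 and C7 each carry one hydrogen and one methylene group, and those two methylene groups are bonded to each other. C1 is also bonded to C3, which bears a trifluoromethyl group. C7 is also bonded to C5, which bears a fluorophenyl group with its fluorine para to C5. C3 and C5 share a double bond in the ketone.

The step drawn here, read from left to right, is a cheletropic loss of carbon monoxide from a cyclic ketone to a diene.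

Two bonds break, C7-C8 and C1-C8. The carbonyl unit comes away as carbon monoxide: the bond between C8 and O2, drawn double in the ketone, is drawn triple in this product, with a formal negative charge on C8 and a formal positive charge on O2. The other product has a six-membered carbocycle of C1, C3, C5, C7 and the two methylene carbons. In it, C7-C5 rises to a double bond, C3-C1 rises to a double bond, and C5-C3 drops to a single bond. C3 and C5 are the inner carbons of the diene, and C1 and C7 are its ends.

All barriers rest on electronic energies from B3LYP-D3(BJ)/def2-SVP; barriers are heights above the reactant at its lowest located minimum; the geometries are those optimised in the gas phase, and a solvent model enters by single-point energies on them.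

From the gas phase to a conductor-like polarizable continuum model of toluene this step's barrier goes from 35.7 kcal/mol to 36.6 kcal/mol: the change of medium shifts the barrier by +0.9 kcal/mol.

Looking at all 453 counted steps of this class, eight of ten shifts lie from +0.6 kcal/mol to +1.4 kcal/mol, around a median of +1.1 kcal/mol; this step, itself counted, lies within that span.

If a further step of this class is in question, the class's rule gives that step's barrier in the conductor-like model of toluene as the one in the gas phase plus 1.1 kcal/mol; the margin on that is 0.5 kcal/mol, the span's greatest distance from the median; the margin speaks of the shift alone and leaves open whether the continuum model is right.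

Taking this step as the case, 35.7 kcal/mol plus 1.1 kcal/mol is 36.8 kcal/mol; in the conductor-like model of toluene the calculation finds 36.6 kcal/mol, a distance of 0.2 kcal/mol, inside the margin; the barrier in the gas phase, left as it is, lies 0.9 kcal/mol from the value computed in the conductor-like model of toluene.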